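Follow the labels through `O=c1o[cH:9][cH:8][cH:1][cH:6]1.c1coc([CH:5]=[CH2:4])n1>>O=C1O[C@H:9]2[CH:8]=[CH:1][C@@H:6]1[CH2:4][C@H:5]2c1ncco1`. In the six-membered ring of the first molecule, C9 is bonded to the ring oxygen and C6 to the carbonyl carbon, and C1 and C8 stand between them, each with a hydrogen. On the second molecule, C5 carries a five-membered ring that holds oxygen and nitrogen, and C4 is a bare methylene end.

The step drawn here, read from left to right, is a Diels-Alder reaction of a 2-pyrone with an alkene.

Which bonds have to change? Two bonds form, C6-C4 and C9-C5. C1-C8 rises to a double bond, and C6-C1, C8-C9 and C4-C5 each drop to a single bond. The carbonyl carbon and the ring oxygen remain in the product as a bridge between C6 and C9.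

Where do the structures come from? The saddle point and the minima on both sides were optimised at B3LYP-D3(BJ)/def2-SVP, in the gas phase. Every other level here is a single point on those geometries.

How high is the barrier at the geometry's own level, and what do the other levels give for this same saddle point? Energies are given in electronic energy at B3LYP-D3(BJ)/def2-SVP in the gas phase, unless something else is named, and a barrier is counted from the separated molecules. For the saddle point, the calculation finds a barrier in electronic energy above the separated molecules at B3LYP-D3(BJ)/def2-SVP in the gas phase that comes to 15.4 kcal/mol. Three single points stand beside it, taken one functional after another and, within each, one basis set after another. The first brings a barrier in electronic energy above the separated molecules at B3LYP-D3(BJ)/def2-TZVP//B3LYP-D3(BJ)/def2-SVP in the gas phase that comes to 19.8 kcal/mol. The second brings a barrier in electronic energy above the separated molecules at ωB97X-D/def2-SVP//B3LYP-D3(BJ)/def2-SVP in the gas phase that comes to 18.3 kcal/mol. The third brings a barrier in electronic energy above the separated molecules at ωB97X-D/6-311+G(d,p)//B3LYP-D3(BJ)/def2-SVP in the gas phase that comes to 20.4 kcal/mol.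

What lies between the two ends of the step? The optimised minima carry a reaction energy of -23.2 kcal/mol in electronic energy between the separate, relaxed molecules of the two sides at B3LYP-D3(BJ)/def2-SVP in the gas phase. The first single point on them returns a reaction energy of -16.3 kcal/mol in electronic energy between the separate, relaxed molecules of the two sides at B3LYP-D3(BJ)/def2-TZVP//B3LYP-D3(BJ)/def2-SVP in the gas phase. Next stands a reaction energy of -31.9 kcal/mol in electronic energy between the separate, relaxed molecules of the two sides at ωB97X-D/def2-SVP//B3LYP-D3(BJ)/def2-SVP in the gas phase, and the set closes with a reaction energy of -27.9 kcal/mol in electronic energy between the separate, relaxed molecules of the two sides at ωB97X-D/6-311+G(d,p)//B3LYP-D3(BJ)/def2-SVP in the gas phase.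

How far does each single point stand from the geometry's own level for the barrier? Take them in the same order. For the first, in electronic energy in the gas phase, the change from B3LYP-D3(BJ)/def2-SVP to B3LYP-D3(BJ)/def2-TZVP//B3LYP-D3(BJ)/def2-SVP raises the barrier, counted from the separated molecules, by 4.4 kcal/mol. For the second, in electronic energy in the gas phase, the change from B3LYP-D3(BJ)/def2-SVP to ωB97X-D/def2-SVP//B3LYP-D3(BJ)/def2-SVP raises the barrier, counted from the separated molecules, by 2.9 kcal/mol. And for the third, in electronic energy in the gas phase, the change from B3LYP-D3(BJ)/def2-SVP to ωB97X-D/6-311+G(d,p)//B3LYP-D3(BJ)/def2-SVP raises the barrier, counted from the separated molecules, by 5.0 kcal/mol.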